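`OC[C@@H:8]([O:2][CH:7]=[CH2:6])[CH:4]=[CH2:9]>>OC/[CH:8]=[CH:4]\[CH2:9][CH2:6][CH:7]=[O:2]` shows an allyl vinyl ether that bears a hydroxymethyl group on the carbon next to the ether oxygen, and beside it an unsaturated aldehyde with the same hydroxymethyl group on its alkene. One bond forms, C6-C9, between the two terminal methylene carbons. One bond breaks, O2-C8, between the ether oxygen and the carbon that holds the hydroxymethyl group. The reacting atoms form a ring of six atoms at the transition state, in a boat shape.

In the order reactant end of the path, transition state, product end, the bonds that change have these Wiberg orders (IAO basis, at B3LYP-D3(BJ)/def2-SVP): C6-C9 0.00, 0.26, 0.97; O2-C8 0.91, 0.33, 0.00; C7-O2 1.07, 1.39, 1.91; C8-C4 1.01, 1.38, 1.92; C6-C7 1.87, 1.54, 1.01; C4-C9 1.97, 1.57, 1.02. O2-C8 is the link from the ether oxygen to the stereocentre, and C6-C9 joins the end of the vinyl group to the end of the allyl group; among the bonds that form or break the one furthest along at the transition state is O2-C8, which breaks, at 63% of its change in bond order; the one least far along is C6-C9, which forms, at 26%. O2-C8 makes up 53% of the stretching of the two forming and breaking bonds in the transition state's imaginary mode (359i cm-1): the largest share.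

Atom by atom, the IAO charge, at B3LYP-D3(BJ)/def2-SVP, in e at the reactant end of the path, the transition state, the product end: C6 -0.39, -0.34, -0.28; C7 0.06, 0.15, 0.28; O2 -0.34, -0.45, -0.36; C8 0.07, 0.01, -0.15; C4 -0.13, -0.17, -0.15; C9 -0.29, -0.21, -0.24. O2 is the ether oxygen of the reactant and the carbonyl oxygen of the aldehyde, placed between the vinyl carbon C7 and the stereocentre C8; among the labelled atoms O2 has become more negative by 0.11 e on the way to the transition state, more than any other. Of the whole shift in charge on the labelled atoms about half lies before the transition state. Added up over the changing bonds that end at one atom, the Wiberg orders at the reactant end of the path, at the transition state and at the product end come to: O2 (O2-C8 and C7-O2): 1.98, 1.72, 1.91, lowest at the transition state.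

For the passage of the vinyl ether through the boat-shaped ring of six atoms to the aldehyde, the calculation gives a 36.3 kcal/mol barrier in electronic energy above the reactant at its lowest located minimum at ωB97M-V/def2-TZVP//B3LYP-D3(BJ)/def2-SVP in the gas phase.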